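Student: How does the ring of `CN(C)C(=O)C1=CCC(=O)C1` let go of carbon monoxide, and how high is the climb?

Let us start with what the drawing shows. The labelled reactant is `CN(C)C(=O)[C:6]1=[CH:3][CH2:4][C:8](=[O:9])[CH2:7]1`. It is a five-membered carbon ring. The ketone carbon C8 carries O9 and is flanked by two methylene groups, C4 and C7. Across the ring lies the double bond between C3 and C6. C3 is a plain methine, while C6 bears the dimethylamide group. The products are the open-chain amide `[CH2:4]=[CH:3][C:6](=[CH2:7])C(=O)N(C)C` and carbon monoxide, `[C-:8]#[O+:9]`. To get there, C4-C8 breaks and C7-C8 breaks. In the drawing C4-C3 rises to a double bond, C6-C7 rises to a double bond, C8-O9 rises to a triple bond, and C3-C6 drops to a single bond. C8 leaves with O9.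

What would one expect from the structures alone? A forecaster who saw no numbers reasoned that the electron count would allow a thermal extrusion through a single saddle point, so the path should run in one stage with no intermediate. It reasoned that two single bonds between carbons would have to be loosened before the new pi bonds and the carbon monoxide bond could pay for them, and it expected the barrier to be set by that cost. On the sequence, the forecaster mistakenly argued that developing character at C7 could be spread over the neighbouring alkene and the amide carbonyl, whereas C4 would have only the bare alkene next to it; in fact it is character at C4, not at C7, that can reach the amide carbonyl through the alkene. From its mistaken premise the forecaster expected C7-C8 to change before C4-C8. The forecaster judged that bond breaking and pi-bond making would be balanced across the saddle, and it expected a central transition state.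

Now we walk the path. Two conventions are needed: the level is B3LYP-D3(BJ)/def2-SVP in the gas phase and the energies are given in electronic energy, unless something else is named; a barrier is counted from the minimum at the reactant end of the path. Also, bond orders are Wiberg bond orders in the IAO basis.

The place to look is the pair of bonds that tie C8 to the ring, close to the top of the profile: at 51% of the stretch of the path in which the bonds change the electronic energy at B3LYP-D3(BJ)/def2-SVP in the gas phase is 51.5 kcal/mol above the minimum at the reactant end of the path, with C4-C8 at 2.20 Å (bond order 0.39), C7-C8 at 2.00 Å (0.50). The top itself amounts to a barrier of 51.7 kcal/mol in electronic energy above the minimum at the reactant end of the path at B3LYP-D3(BJ)/def2-SVP in the gas phase, and the second method on the same geometries returns a barrier of 53.5 kcal/mol in electronic energy above the minimum at the reactant end of the path at ωB97M-V/def2-TZVP//B3LYP-D3(BJ)/def2-SVP in the gas phase. Concerning the height, the blind forecast of 47.0 kcal/mol for the barrier in electronic energy above the minimum at the reactant end of the path at B3LYP-D3(BJ)/def2-SVP in the gas phase lies 4.7 kcal/mol under the calculated value.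

Where along the stretch does the saddle sit? The blind forecast that the transition state would be central holds: judged by how far the bond changes have come, the transition state is central.

Next, keep your eye on the same two contacts of C8 near the product end, where carbon monoxide is on its way out: at 97% of the stretch of the path in which the bonds change the electronic energy at B3LYP-D3(BJ)/def2-SVP in the gas phase is 37.6 kcal/mol above the minimum at the reactant end of the path, with C4-C8 at 2.70 Å (bond order 0.05), C7-C8 at 2.58 Å (0.07).

As for the shape of the path, the blind forecast that the path would run in one stage holds: along the path the bonds change in one stage.

That leaves your likely follow-up, which of the two ring bonds goes ahead of the other. On that sequence, the forecast that C7-C8 would change before C4-C8 along the path has the numbers leaning against it: they put C4-C8 ahead, though not by enough on every measure for a firm call.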